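Bonds to make and break in `Clc1cccc([S@@:9]([CH2:3][CH:7]=[CH2:6])=[O:5])c1>>Clc1cccc([S:9][O:5][CH2:6][CH:7]=[CH2:3])c1`: C6-O5 has to form and C3-S9 has to break. The step drawn here, read from left to right, is a [2,3]-sigmatropic rearrangement of an allylic sulfoxide or selenoxide (the Mislow-Evans type).

The reactant, `[CH2:6]=[CH:7][CH2:3][S@@:9](=[O:5])c1cccc(Cl)c1`, is a single neutral molecule, and a single molecule comes out, so nothing enters or leaves and no hydrogen changes place. As drawn, S9 carries three groups: the oxygen O5 on a double bond, a benzene ring, and the allyl chain, attached through its methylene carbon C3. That chain runs from C3 to C7, which bears one hydrogen, and ends in C6, a terminal methylene carbon joined to C7 by the double bond. The benzene ring has one chlorine, meta to the ring carbon bonded to S9. Neither that ring nor its chlorine has a bond on the changing list. S9 is drawn with a defined configuration, so the reactant has a stereocentre at sulfur.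

Three further bonds change order in the same step: C7-C3 rises to a double bond, C6-C7 drops to a single bond, and S9-O5 drops to a single bond. At the saddle point the reacting atoms S9, O5, C6, C7 and C3 form a ring of five atoms.

The product, `[CH2:3]=[CH:7][CH2:6][O:5][S:9]c1cccc(Cl)c1`, has the new C6-O5 bond. O5 now bridges S9 and C6, S9 bears O5 and the benzene ring and has no stereo mark, and C3 is now the terminal methylene carbon of the double bond.

Geometries from B3LYP-D3(BJ)/def2-SVP; on them electronic energies in the gas phase, barriers from the reactant at its lowest located minimum. At B3LYP/def2-SVP this step's barrier is 11.8 kcal/mol, at B3LYP-D3(BJ)/def2-SVP 11.4 kcal/mol: a move by -0.4 kcal/mol. For that change the class's median is -0.8 kcal/mol over 99 steps computed alike; eight of ten lie between -1.5 kcal/mol and +0.1 kcal/mol; this step lies inside that span. A next step of this class computed alike: its barrier at B3LYP/def2-SVP plus the class's median, give or take 0.9 kcal/mol, is what to expect at B3LYP-D3(BJ)/def2-SVP: it held in eight of ten or more of these steps. This step's own sum, 11.0 kcal/mol, misses its barrier at B3LYP-D3(BJ)/def2-SVP by 0.4 kcal/mol: within the allowance; without the median added the miss is 0.4 kcal/mol; this step is one of the 99 steps counted. With the geometries unchanged, a better level, ωB97M-V/def2-TZVP, gives this step a barrier of 23.6 kcal/mol.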